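`FC(F)(F)OC[C@@:9]1([Cl:1])[N:8]=[N:7]1>>FC(F)(F)OC[C:9][Cl:1].[N:8]#[N:7]`

`C[Si](C)(C)OC[C@:9]1([Cl:1])[N:8]=[N:7]1>>C[Si](C)(C)OC[C:9][Cl:1].[N:8]#[N:7]`

The two reactions drawn here belong to one class: read from left to right, each is a loss of dinitrogen from a diazirine to a carbene.

Start with what stays put in both the trifluoromethoxy member and the trimethylsiloxy member. Each has a three-membered ring of C9, N7 and N8, with a double bond between the two nitrogens. Outside the ring, C9 carries a chlorine, Cl1, and a methylene carbon. C9-N8 and C9-N7 are the two bonds that break, the same pair in both members, and no bond forms as drawn. Breaking them opens the ring. N8-N7, drawn double in the ring, is drawn triple in the dinitrogen that leaves. The other product in each case is a carbene: C9 remains bonded to Cl1 and to the methylene carbon, and it has no further bonds.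

The methylene carbon is also bonded to an oxygen, and that oxygen belongs to the one group that is changed. In the trifluoromethoxy member it carries a carbon with three fluorines; in the trimethylsiloxy member it carries a silicon with three methyl groups. The group stands on the methylene carbon, next to C9, and its oxygen is two bonds from C9. It stands on none of the reacting atoms, and none of its bonds changes in either reaction.

Each structure is the one optimised at B3LYP-D3(BJ)/def2-SVP, whatever the level of its energy; electronic energy and the gas phase apply to every barrier here; gaps of 1.0 kcal/mol or less are left uncalled; a barrier means, for both members, the height above the reactant at its lowest located minimum.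

At B3LYP-D3(BJ)/def2-SVP the calculation gives 31.8 kcal/mol for the trifluoromethoxy member and 32.9 kcal/mol for the trimethylsiloxy member; the gap is 1.1 kcal/mol, and the lower barrier is the trifluoromethoxy member's.

The trifluoromethoxy member's barrier stands at 31.4 kcal/mol and the trimethylsiloxy member's at 33.4 kcal/mol at ωB97M-V/def2-TZVP; the gap is 2.0 kcal/mol, and the lower barrier is the trifluoromethoxy member's.

With the change of level the trifluoromethoxy member's barrier moves by -0.4 kcal/mol and the trimethylsiloxy member's by +0.5 kcal/mol; with its sign, as the trimethylsiloxy member's barrier less the trifluoromethoxy member's, the gap reads +1.1 kcal/mol and then +2.0 kcal/mol: a move of 0.9 kcal/mol.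

Among 102 counted pairs that 78 reactions of the class form, the same change of level moves a barrier by 0.6 kcal/mol in the median and a pair's gap by 0.6 kcal/mol, sizes without sign; eight of ten gaps move by 1.2 kcal/mol or less; 60 of the pairs have a gap that is called at B3LYP-D3(BJ)/def2-SVP: at ωB97M-V/def2-TZVP the order is kept in 58 of these, turned round in none and too close to call in 2; the count takes in this pair too.

Turning to a further pair of the class, the gap at B3LYP-D3(BJ)/def2-SVP stands for the gap at ωB97M-V/def2-TZVP, give or take 1.2 kcal/mol in eight cases of ten; a barrier's own median move, 0.6 kcal/mol, does not exceed a gap's 0.6 kcal/mol; these numbers are on the change of level alone, not on how true either level is.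

The gap of this pair moves by 0.9 kcal/mol, which lies within the 1.2 kcal/mol that covers eight cases of ten; the order of the two holds, with the trifluoromethoxy member the lower at B3LYP-D3(BJ)/def2-SVP as at ωB97M-V/def2-TZVP.

How often such an estimate holds was counted on some computed cases of the class; for further cases it may hold less often.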